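`O=[c:3]1[o:1][n:9][c:5]([CH3:8])[o:7]1`

I start with the ring of atoms in which the bonds change. At the saddle point the reacting atoms form a ring of six: O1, C3, O7, C5, C8 and N9. The molecule is `O=[c:3]1[o:1][n:9][c:5]([CH3:8])[o:7]1`. As drawn it is a five-membered ring, and the methyl carbon C8 hangs outside it on C5.

I read off what must happen. The products are `[N:9](=[C:5]=[O:7])[CH3:8]` and `O=[C:3]=[O:1]`. N9-O1 breaks. C3-O7 breaks. That frees C3 with O1 and its outer oxygen as carbon dioxide. What is left holds N9, C5 and O7. But in the product the methyl group stands on nitrogen. So C8-C5 breaks and C8-N9 forms. The methyl group moves from carbon to the neighbouring nitrogen in the same step. Three bonds break, one forms. I commit to that.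

Now the energies. I need a convention, and here it is: barriers are counted from the minimum at the reactant end of the path; unless something else is named they are given in electronic energy, in the gas phase, at B3LYP-D3(BJ)/def2-SVP. All geometries were optimised there; every other level is a single point on them.

How high is the climb at the geometry's own level? The search at that level returns a barrier of 40.4 kcal/mol in electronic energy above the minimum at the reactant end of the path at B3LYP-D3(BJ)/def2-SVP in the gas phase. And where does the path end? Between its two ends lies a -41.7 kcal/mol reaction energy in electronic energy between the minima at the two ends of the path at B3LYP-D3(BJ)/def2-SVP in the gas phase.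

How far does the number differ from level to level? I take the nearest name to begin with, the one written without the dispersion term. It yields a barrier of 40.6 kcal/mol in electronic energy above the minimum at the reactant end of the path at B3LYP/def2-SVP//B3LYP-D3(BJ)/def2-SVP in the gas phase. As for the shift, set against B3LYP-D3(BJ)/def2-SVP, B3LYP/def2-SVP//B3LYP-D3(BJ)/def2-SVP moves the barrier, counted from the minimum at the reactant end of the path, by 0.3 kcal/mol, which counts as about the same, both in electronic energy in the gas phase. The reaction energy here is a -42.7 kcal/mol reaction energy in electronic energy between the minima at the two ends of the path at B3LYP/def2-SVP//B3LYP-D3(BJ)/def2-SVP in the gas phase.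

Next name on my list. For this saddle point I get a barrier of 47.2 kcal/mol in electronic energy above the minimum at the reactant end of the path at M06-2X/def2-TZVP//B3LYP-D3(BJ)/def2-SVP in the gas phase. In comparison, set against B3LYP-D3(BJ)/def2-SVP, M06-2X/def2-TZVP//B3LYP-D3(BJ)/def2-SVP raises the barrier, counted from the minimum at the reactant end of the path, by 6.8 kcal/mol, both in electronic energy in the gas phase. Along with it comes a -38.3 kcal/mol reaction energy in electronic energy between the minima at the two ends of the path at M06-2X/def2-TZVP//B3LYP-D3(BJ)/def2-SVP in the gas phase.

One name remains. The single points there come to a barrier of 43.2 kcal/mol in electronic energy above the minimum at the reactant end of the path at ωB97M-V/def2-TZVP//B3LYP-D3(BJ)/def2-SVP in the gas phase. The two ends of the path are separated by a -36.6 kcal/mol reaction energy in electronic energy between the minima at the two ends of the path at ωB97M-V/def2-TZVP//B3LYP-D3(BJ)/def2-SVP in the gas phase. And the shift: set against B3LYP-D3(BJ)/def2-SVP, ωB97M-V/def2-TZVP//B3LYP-D3(BJ)/def2-SVP raises the barrier, counted from the minimum at the reactant end of the path, by 2.9 kcal/mol, both in electronic energy in the gas phase.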